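Let me read the drawing: `F/[CH:5]=[CH:6]/[CH:8]=[CH2:7].Fc1cccc(C[CH:9]=[O:4])c1>>Fc1cccc(C[C@H:9]2[C@H:5](F)[CH:6]=[CH:8][CH2:7][O:4]2)c1`. Fluorine sits on C5, at one end of the four-carbon chain. C7, at the other end, is a bare methylene end. C6 and C8 carry hydrogen alone. On the other molecule, O4 is the aldehyde oxygen, doubly bonded to C9. C9 carries a methylene group, and that methylene carries a benzene ring with a fluorine of its own.

Now the bonds. C5-C9 forms. C7-O4 forms. C9-O4 drops to a single bond. C5-C6 drops to a single bond, and C8-C7 drops to a single bond. C6-C8 rises to a double bond. In the product, C9, C5, C6, C8, C7 and O4 stand in a ring of six atoms, with fluorine on C5 and the fluorinated benzyl arm on C9. The step drawn here, read from left to right, is a hetero-Diels-Alder reaction of a diene with a heterodienophile.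

I pin down where the structures come from. The saddle point and the minima on both sides were optimised at B3LYP-D3(BJ)/def2-SVP in gas phase. At that saddle point the reacting atoms form a ring of six atoms, and the shape is exo. Every other level is a single point on those geometries. My questions are plain. How high is the barrier at the geometry's own level? What does each other level do to that number? Where does the reaction energy stand at each level?

I fix the convention now: unless something else is named, an energy here is an electronic energy at B3LYP-D3(BJ)/def2-SVP in the gas phase and a barrier is counted from the separated molecules.

Shifts come first, one level at a time. I start with the levels whose names open the same way as the geometry's own. First, set against B3LYP-D3(BJ)/def2-SVP, B3LYP/def2-SVP//B3LYP-D3(BJ)/def2-SVP raises the barrier, counted from the separated molecules, by 9.4 kcal/mol; both barriers are in electronic energy in the gas phase. Next, set against B3LYP-D3(BJ)/def2-SVP, B3LYP-D3(BJ)/6-31G(d)//B3LYP-D3(BJ)/def2-SVP moves the barrier, counted from the separated molecules, by 0.8 kcal/mol: the two values count as about the same; both barriers are in electronic energy in the gas phase. The third of this family is a basis set of another name: set against B3LYP-D3(BJ)/def2-SVP, B3LYP-D3(BJ)/def2-TZVP//B3LYP-D3(BJ)/def2-SVP raises the barrier, counted from the separated molecules, by 5.2 kcal/mol; both barriers are in electronic energy in the gas phase.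

I turn to the two levels from the other family of names. With the basis set of the geometry's own level, set against B3LYP-D3(BJ)/def2-SVP, ωB97X-D/def2-SVP//B3LYP-D3(BJ)/def2-SVP raises the barrier, counted from the separated molecules, by 3.7 kcal/mol; both barriers are in electronic energy in the gas phase. The last of the five brings a new name on both counts: set against B3LYP-D3(BJ)/def2-SVP, ωB97M-V/def2-TZVP//B3LYP-D3(BJ)/def2-SVP raises the barrier, counted from the separated molecules, by 6.7 kcal/mol; both barriers are in electronic energy in the gas phase.

Now the barriers themselves, in that same order, with the geometry's own level at the head. The starting value is a barrier of 18.4 kcal/mol in electronic energy above the separated molecules at B3LYP-D3(BJ)/def2-SVP in the gas phase. The list goes on with a barrier of 27.8 kcal/mol in electronic energy above the separated molecules at B3LYP/def2-SVP//B3LYP-D3(BJ)/def2-SVP in the gas phase. Then I write down a barrier of 17.6 kcal/mol in electronic energy above the separated molecules at B3LYP-D3(BJ)/6-31G(d)//B3LYP-D3(BJ)/def2-SVP in the gas phase. Beside it goes a barrier of 23.6 kcal/mol in electronic energy above the separated molecules at B3LYP-D3(BJ)/def2-TZVP//B3LYP-D3(BJ)/def2-SVP in the gas phase. The other family opens with a barrier of 22.1 kcal/mol in electronic energy above the separated molecules at ωB97X-D/def2-SVP//B3LYP-D3(BJ)/def2-SVP in the gas phase. It closes with a barrier of 25.1 kcal/mol in electronic energy above the separated molecules at ωB97M-V/def2-TZVP//B3LYP-D3(BJ)/def2-SVP in the gas phase.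

That leaves the far end of the path, the product against the separate molecules, in the same order of levels. The geometry's own level comes with a -28.5 kcal/mol reaction energy in electronic energy between the separate, relaxed molecules of the two sides at B3LYP-D3(BJ)/def2-SVP in the gas phase. Then I note a -21.2 kcal/mol reaction energy in electronic energy between the separate, relaxed molecules of the two sides at B3LYP/def2-SVP//B3LYP-D3(BJ)/def2-SVP in the gas phase. After that stands a -28.5 kcal/mol reaction energy in electronic energy between the separate, relaxed molecules of the two sides at B3LYP-D3(BJ)/6-31G(d)//B3LYP-D3(BJ)/def2-SVP in the gas phase. The entry beside it is a -21.2 kcal/mol reaction energy in electronic energy between the separate, relaxed molecules of the two sides at B3LYP-D3(BJ)/def2-TZVP//B3LYP-D3(BJ)/def2-SVP in the gas phase. The other family opens with a -33.8 kcal/mol reaction energy in electronic energy between the separate, relaxed molecules of the two sides at ωB97X-D/def2-SVP//B3LYP-D3(BJ)/def2-SVP in the gas phase. The list closes with a -29.4 kcal/mol reaction energy in electronic energy between the separate, relaxed molecules of the two sides at ωB97M-V/def2-TZVP//B3LYP-D3(BJ)/def2-SVP in the gas phase.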